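Read as drawn, the step `C[C:6](=O)[CH:3](N)[C:1](N)=[O:9]>>C[C:6](=O)[O:9]/[C:1](N)=[CH:3]/N` starts from a reactant in which C3 carries a hydrogen and an amino group and is bonded to two carbonyl carbons. One of these, C6, belongs to an acetyl group and bears a methyl group and its own oxygen; the other, C1, belongs to a primary amide and bears an amino group and the oxygen O9. Steps of two public data sets, computed anew, with the same pattern of forming, breaking and order-changing bonds between the same elements make up its class. The reactant is an open chain of four carbons, running from the methyl carbon through C6 and C3 to C1, with a ketone and an amide joined through C3. It holds no ring, and neither side of the reaction carries a formal charge. C3 and O9 are both attached to C1. Four bonds take part in the change, all among C1, C3, C6 and O9. The C3-C6 bond breaks and the C6-O9 bond forms, so the acetyl group changes its point of attachment from carbon to oxygen. C1-O9 drops to a single bond, and C3-C1 rises to a double bond. At the saddle point the reacting atoms form a ring of four atoms. The methyl group and the oxygen on C6 stay with C6, both amino groups stay on their carbons, and the hydrogen on C3 stays there as well. New in the product are an ester linkage through O9 and a carbon-carbon double bond with an amino group at each end: C1 now bears O9 and an amino group, C3 its hydrogen and an amino group. Counted from the minimum at the reactant end of the path: electronic energies, gas phase, geometries from B3LYP-D3(BJ)/def2-SVP throughout. At B3LYP/def2-SVP this step's barrier is 55.3 kcal/mol, at B3LYP-D3(BJ)/def2-SVP 55.7 kcal/mol: a move by +0.4 kcal/mol. That move has a median of +0.3 kcal/mol in its class (241 steps computed alike) and runs from -0.4 kcal/mol to +0.7 kcal/mol in eight of ten: this step lies inside that span. A small median move, +0.3 kcal/mol: what counts on a next step of this class computed alike is the allowance, 0.7 kcal/mol around the barrier at B3LYP/def2-SVP with the median added: it held in eight of ten or more of these steps. This step's own sum, 55.6 kcal/mol, misses its barrier at B3LYP-D3(BJ)/def2-SVP by 0.1 kcal/mol: within the allowance; taken as it is, the barrier at B3LYP/def2-SVP misses that at B3LYP-D3(BJ)/def2-SVP by 0.4 kcal/mol; this step is one of the 241 steps counted.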